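Question: what do the two computed steps laid out below from `COCC(N)(O)O` change, bond by bond, what do their saddle points look like, and what do the energies of this chain of steps say?

Answer. As drawn, `COCC(N)(O)O` is a row of a methyl group, an ether oxygen, a methylene group and a carbon that bears an amino group and two hydroxyl groups. With labels it is written `N[C:2](O)([OH:4])[CH2:5][O:9][CH3:1]`. The methyl carbon is C1 and one of its hydrogens is H1. The ether oxygen is O9, the methylene carbon is C5, the carbon with the three heteroatoms is C2, and one of its two hydroxyl oxygens is O4. O9 is bonded to C5, O4 is bonded to C2, and C5 and C2 are neighbours. The opening step concerns these four atoms: in step 1 C2-O9 and C5-O4 form and C2-O4 and C5-O9 break.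

At the saddle point the reacting atoms C2, O9, C5 and O4 form a ring of four atoms. What does that ring look like? The optimised structure has lengths of 2.19 Å for C2-O9 and 1.90 Å for C5-O4 and 2.19 Å for C2-O4 and 1.89 Å for C5-O9 at the saddle point of step 1. How far has each of the four bonds come? A word on terms comes with the answer: by bond order is meant the Wiberg bond order in the IAO basis, by charge the IAO charge, at B3LYP-D3(BJ)/def2-SVP on the data set's geometries. For the two bonds that form, the calculation finds a bond order of 0.15 for C2-O9 at the saddle point of step 1 and a bond order of 0.45 for C5-O4. The two that break come out with a bond order of 0.17 for C2-O4 and a bond order of 0.42 for C5-O9.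

The product of this step is `COC(N)(O)CO`, with labels `N[C:2](O)([O:9][CH3:1])[CH2:5][OH:4]`. The drawing tells what has changed. The methoxy group, C1 with O9, now hangs on C2, beside the amino group and the one hydroxyl group that the step did not touch. O4 with its hydrogen is on C5, which has become the carbon of a hydroxymethyl group. Neither drawing holds a ring, and both hold equal atoms: the two oxygen groups have traded carbons, and the step is an isomerisation.

Which of several like atoms carries a label into the next step is our convention, no finding; otherwise an atom keeps its label throughout.

Now the second step, read off its reactant. C1 and C2 are both bonded to O9 and not to each other. C5 is bonded to C2 directly. H1 is one of the three hydrogens on C1. In step 2 C5-H1 and C2-C1 form and C1-H1 and C2-C5 break. The reacting atoms C1, H1, C5 and C2 form a ring of four atoms at the saddle point. Where does this hydrogen stand between its two carbons, and how wide apart are the carbons? Computed are lengths of 1.35 Å for C5-H1 and 2.34 Å for C2-C1 and 1.46 Å for C1-H1 and 2.51 Å for C2-C5 at the saddle point of step 2. The forming bonds show a bond order of 0.52 for C5-H1 and a bond order of 0.19 for C2-C1. The breaking bonds show a bond order of 0.43 for C1-H1 and a bond order of 0.23 for C2-C5.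

Two molecules stand on the product side: `NC1(O)CO1` and `CO`, with labels `N[C:2]1(O)[O:9][CH2:1]1` and `[CH3:5][OH:4]`. The former holds a three-membered ring of two carbons and one oxygen. Its ring atoms are C2, O9 and C1; C2 bears the amino group and a hydroxyl group outside the ring, and C1 is a methylene group. The latter is methanol: C5 bears O4 with its hydrogen, the two hydrogens it had as a methylene carbon, and H1. A ring has closed, and one molecule has become two.

From the first structure to the last, by the labels: C2-O9, C5-O4, C5-H1 and C2-C1 are there at the end and were not at the start; C2-O4, C5-O9, C1-H1 and C2-C5 were there at the start and are not at the end.

One question stays open. What else can the product of the first step turn into?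

Now the energies.

A barrier counts from the side before its step, each molecule optimised on its own, and stands, like every energy here, at B3LYP-D3/TZVP in the gas phase; all are electronic energies, without zero-point or thermal corrections. From the RGD1 data set come the energies, at B3LYP-D3/TZVP; from us the bond orders and charges, at B3LYP-D3(BJ)/def2-SVP on its geometries; the set tied each saddle point to its reaction by a trained classifier and reports no path followed from any of them at a DFT level.

No number here says that a molecule would take this road. Each step stands in the data set as an entry of its own, and we have laid them end to end: one entry's product is the next entry's reactant, and its energies in the two entries agree within 0.05 kcal/mol. In kcal/mol, with the starting molecule at zero: step 1 climbs by 73.3 to 73.3 and ends at 3.2; step 2 climbs by 84.8 to 88.0 and ends at 34.3.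

The largest barrier is step 2's, 84.8 kcal/mol; the largest rise, 88.0 kcal/mol, runs from the starting molecule to step 2's saddle point; both end at that saddle point: judged by electronic energy, no step of this chain is called the slowest. From the product of step 1 the way back is lower than the way on: 70.1 kcal/mol back over step 1's saddle point, 84.8 kcal/mol on over step 2's. As for the two products: the end of this chain lies 34.3 kcal/mol above the starting molecule. In the calculation, the largest rise from a point of this chain to a later saddle point is 88.0 kcal/mol, from the starting molecule to the saddle point of step 2. For the second step: the product of step 1 lies 3.2 kcal/mol above the starting molecule; step 2's barrier is 84.8 kcal/mol; so its saddle point lies 88.0 kcal/mol above the starting molecule. On this road, the saddle point of step 2, 88.0 kcal/mol above the starting molecule, is the highest point of this chain.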